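`C[C:4](C#N)=[N+:3]=[N-:6].COC[N:8]=[CH2:1]`

C4 carries a methyl group and a cyano group and is bound to N3, the middle atom of the diazo unit, whose end atom is N6. In the other molecule a methylene end, C1, is double-bonded to N8, and N8 carries a methoxymethyl group. The two molecules meet in `C[C:4](C#N)=[N+:3]=[N-:6].COC[N:8]=[CH2:1]>>COC[N:8]1[N:6]=[N:3][C@@:4](C)(C#N)[CH2:1]1`. As drawn, from left to right, this step is a 1,3-dipolar cycloaddition of a diazo compound to an imine.

Which bonds change in the drawing? Two bonds form: C4-C1 and N6-N8. C4-N3 drops to a single bond, and C1-N8 drops to a single bond. The product `COC[N:8]1[CH2:1][C@:4](C)(C#N)[N:3]=[N:6]1` holds a five-membered ring of N8, N6, N3, C4 and C1.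

At which level were the structures found? The saddle point, where the reacting atoms form a ring of five atoms, and the minima on both sides were optimised at B3LYP-D3(BJ)/def2-SVP. Every other level here is a single point on those geometries.

How high is the barrier at each level? Here the level is B3LYP-D3(BJ)/def2-SVP in the gas phase, energies are told in electronic energy and a barrier is measured from the separated molecules, save where something else is named. At the level of the geometries, the calculation finds a 13.1 kcal/mol barrier in electronic energy above the separated molecules at B3LYP-D3(BJ)/def2-SVP in the gas phase. The first single point yields a 21.4 kcal/mol barrier in electronic energy above the separated molecules at B3LYP/def2-SVP//B3LYP-D3(BJ)/def2-SVP in the gas phase. The second single point yields a 13.4 kcal/mol barrier in electronic energy above the separated molecules at M06-2X/6-31G(d)//B3LYP-D3(BJ)/def2-SVP in the gas phase.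

What does the reaction energy come to, taking the levels in the same order? The level of the geometries has a reaction energy that comes to -26.2 kcal/mol in electronic energy between the separate, relaxed molecules of the two sides at B3LYP-D3(BJ)/def2-SVP in the gas phase. Next comes a reaction energy that comes to -20.0 kcal/mol in electronic energy between the separate, relaxed molecules of the two sides at B3LYP/def2-SVP//B3LYP-D3(BJ)/def2-SVP in the gas phase. Beside these stands a reaction energy that comes to -32.4 kcal/mol in electronic energy between the separate, relaxed molecules of the two sides at M06-2X/6-31G(d)//B3LYP-D3(BJ)/def2-SVP in the gas phase.

How far does each single-point barrier stand from the barrier at the level of the geometries? For the first single point, in electronic energy in the gas phase, the change from B3LYP-D3(BJ)/def2-SVP to B3LYP/def2-SVP//B3LYP-D3(BJ)/def2-SVP raises the barrier, counted from the separated molecules, by 8.3 kcal/mol. For the second single point, in electronic energy in the gas phase, the change from B3LYP-D3(BJ)/def2-SVP to M06-2X/6-31G(d)//B3LYP-D3(BJ)/def2-SVP moves the barrier, counted from the separated molecules, by 0.3 kcal/mol: the two values count as about the same.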